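How high is the barrier for this ring? I turn to the drawing.

`[F:6][C:4]1([F:8])[CH2:9][CH2:2][CH:7]([O:1]c2c(cc(NS(=O)(=O)C)cc2)-c2c3c(c(=O)n(C)c2)[nH]cc3)[CH2:3][CH2:5]1`

The ring C7-C3-C5-C4-C9-C2 is what moves. C7 carries oxygen O1, and O1 links the ring to a benzene ring. C4 sits across the ring from C7 and carries fluorines F6 and F8. C2, C3, C5 and C9 are plain methylene carbons. The benzene ring holds a methanesulfonamide group and joins a methylated pyridone fused to a pyrrole. All of that lies outside the moving part. The motion is a cyclohexane ring leaving its chair. I start from one chair. O1 on C7 is axial, F8 on C4 is equatorial and F6 on C4 is axial in the starting chair. Whether this chair is the lower of the two was not computed. A neural network potential named OrbMol v2 gave both geometries and energies.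

The forecaster began from plain cyclohexane, reasoning that C7 and C4 were the only substituted ring positions and sat opposite each other. It then looked for shifts downward. Oxygen O1, axial on C7, met gauche contacts with axial hydrogens, a mild strain that leaving the chair would partly relieve at the barrier and in the product. The difluoro carbon C4, with its opened ring angle and softer torsions, was taken to ease the climb further, as fluorine eclipsing hydrogen costs little. Against these, the forecaster gave a small upward push to the C7-O1 and C4-F6 bonds, which point opposite ways in the chair, a mildly favourable dipole arrangement partly lost on twisting. The distant aryl and fused pyridone system was left to ride along. The forecaster therefore settled on a barrier somewhat under the parent value and a twist-boat a little nearer the start than in cyclohexane.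

Now the calculation. Barriers count from the starting minimum, in gas-phase electronic energy, except where stated. I find a climb of 9.3 kcal/mol in electronic energy to the saddle point. The path started from a single starting conformer. I also note 9.6 kcal/mol as the free energy of activation at 298 K (low modes treated after Grimme). The guess of 9.6 kcal/mol for the barrier in electronic energy came out 0.3 kcal/mol too high.

Where does the ring end up? The two minima are a chair and a twist-boat. The ring's puckering amplitude reads 0.58 Å at the transition state, against 0.56 Å in the chair and 0.77 Å in the twist-boat. The step ends 5.6 kcal/mol above its start in electronic energy. The free energy of the step at 298 K comes to 5.4 kcal/mol. The guess for end minus start in electronic energy, 4.6 kcal/mol, ended up 1.0 kcal/mol too low. I write down a barrier of 3.7 kcal/mol in electronic energy for the way back. The potential imitates ωB97M-V with def2-TZVPD. I keep one limit in mind. This is the first leg of a ring inversion; the way on to the other chair was not computed.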